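The bond to be made and the bond to be broken carry their atom labels in the reaction `COC(=O)Oc1ccc[c:1]([O:8]/[C:3](C)=[N:9]/C)c1>>COC(=O)Oc1ccc[c:1]([N:9](C)[C:3](C)=[O:8])c1`. The step drawn here, read from left to right, is a Chapman rearrangement. The bond to be made is C1-N9, and the bond to be broken is C1-O8. On the left stands an aryl imidate: the ring carbon C1 is bonded to O8, O8 is bonded to C3, and C3 carries a methyl group and a double bond to N9, which bears another methyl group. As drawn, the methyl group on N9 stands trans to O8 across the C3-N9 double bond. On the right stands a tertiary amide: N9 is bonded to C1, to C3 and to its methyl group, and O8 is the carbonyl oxygen on C3. C3-N9 drops to a single bond, and O8-C3 rises to a double bond. O8 and N9 are bonded to C3 on both sides, so C1 exchanges one end of the three-atom unit O8, C3, N9 for the other. C1 belongs to a benzene ring, and both ring carbons next to it bear hydrogen. A methyl carbonate group stands meta to C1, bonded through an oxygen to the ring. Neither C3 nor N9 bears a hydrogen in either structure. Each side is one neutral molecule, and the two molecules are isomers. Throughout this class one molecule becomes another; geometries, harmonic frequencies and energies are all computed at B3LYP-D3(BJ)/def2-SVP in the gas phase; a reaction energy here is the product side's energy less the reactant side's, taken between the reactant and the product, each at its lowest located minimum; 298.15 K, every species an ideal gas at 1 atm. The electronic reaction energy of this step, -22.1 kcal/mol, becomes -19.5 kcal/mol in free energy: the correction amounts to +2.6 kcal/mol. +2.0 kcal/mol is the entropy term by itself: with the count of molecules unchanged, translation carries over and rotation nearly so; zero-point energy and thermal enthalpy make up the other +0.6 kcal/mol of the correction. Over 14,077 computed steps of every class in which one molecule becomes another (up to 26 non-hydrogen atoms), the correction has a median of 0.0 kcal/mol, and four in five lie between -1.7 kcal/mol and +2.8 kcal/mol; for a step whose class is not counted, that gives: the electronic reaction energy as it stands, margin 2.8 kcal/mol. The 151 steps counted for this class have their median correction at +1.0 kcal/mol, and four in five of the corrections lie between +0.4 kcal/mol and +1.9 kcal/mol; the step told here stands over that range. For a further step of the class: add 1.0 kcal/mol to its electronic reaction energy to obtain the one in free energy; margin 0.9 kcal/mol, as far as that range reaches from the median; the two margins come from how far the corrections scatter; the error of the level itself is in neither. On this step the coarser rule adds nothing: -22.1 kcal/mol against -19.5 kcal/mol computed, 2.6 kcal/mol apart, inside the coarser rule's margin of 2.8 kcal/mol. The class's rule yields -22.1 kcal/mol plus 1.0 kcal/mol, that is -21.1 kcal/mol, and leaves 1.6 kcal/mol to the computed -19.5 kcal/mol: outside the class's margin of 0.9 kcal/mol; the nearer estimate is the class's.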